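`Cl[C:2]1=[C:8](c2ccccn2)[O:9][C:10](=[O:5])[C:3]1=[O:7]>>[O+:5]#[C-:10].Cl[C:2]([C:8](c1ccccn1)=[O:9])=[C:3]=[O:7]`

`CC(C)[C:8]1=[C:2](Cl)[C:3](=[O:7])[C:10](=[O:5])[O:9]1>>CC(C)[C:8]([C:2](Cl)=[C:3]=[O:7])=[O:9].[C-:10]#[O+:5]`

One class holds both reactions shown: taken from left to right as drawn, either one is a loss of carbon monoxide from a furan-2,3-dione to an alpha-oxoketene.

Both reactions share one frame: a single molecule stands on the left-hand side, and two molecules stand on the right-hand side. The left-hand molecule is a five-membered ring of C2, C3, C10, O9 and C8, with chlorine on C2. O9 is the ring's one oxygen atom, C3 and C10 are adjacent carbonyl carbons bearing O7 and O5, and a double bond joins C2 and C8. On the right-hand side, C10 and O5 make up carbon monoxide. The other product is an open chain with a ketene end of C3 and O7, chlorine on C2, and a ketone carbonyl of C8 and O9. O9-C10 breaks and C10-C3 breaks. O9-C8 rises to a double bond, C3-C2 rises to a double bond, and C2-C8 drops to a single bond. C10-O5 is drawn double on the left-hand side and triple on the right-hand side. The changed group stands on C8: a 2-pyridyl group in the 2-pyridyl member, an isopropyl group in the isopropyl member. On each side it sits directly on C8, an atom whose bonds change. C10 is further off, separated from C8 by O9 on the left-hand side.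

The reaction energies compared are electronic ones, for the gas phase; structures are not part of the comparison: reactants and products are those optimised at B3LYP-D3(BJ)/def2-SVP for both levels; lower means further towards the negative; at 1.0 kcal/mol or less apart, two reaction energies are too close to call; right-hand side less left-hand side, taken between the separate, relaxed molecules of the two sides: that is either member's reaction energy. The 2-pyridyl member has a reaction energy of 21.4 kcal/mol at M06-2X/def2-TZVP, the isopropyl member one of 19.4 kcal/mol: the isopropyl member is lower in reaction energy by 2.0 kcal/mol. The reaction energies at ωB97M-V/def2-TZVP are 20.0 kcal/mol (the 2-pyridyl member) and 19.0 kcal/mol (the isopropyl member); the two differ by 1.0 kcal/mol: too close to call. On paper, the isopropyl member's reaction forwards and the 2-pyridyl member's backwards add up to an exchange, whose energy is the isopropyl member's reaction energy less the 2-pyridyl member's. On going from M06-2X/def2-TZVP to ωB97M-V/def2-TZVP the reaction energy of the 2-pyridyl member shifts by -1.4 kcal/mol, the one of the isopropyl member by -0.4 kcal/mol; that takes the difference from -2.0 kcal/mol to -1.0 kcal/mol: a change of 1.0 kcal/mol. In this class, where 345 pairs of 238 reactions are counted, 0.2 kcal/mol is the median size of a difference's change, 0.6 kcal/mol that of a reaction energy's shift; in eight pairs out of ten the change is 0.7 kcal/mol or less; for the 197 pairs that can be ranked at M06-2X/def2-TZVP, the ranking at ωB97M-V/def2-TZVP is the same in 184, reversed in none and too close to call in 13; this pair is part of that count. If a further pair from the class is to be judged, the difference at M06-2X/def2-TZVP serves as the estimate at ωB97M-V/def2-TZVP, to within 0.7 kcal/mol eight times out of ten; the ranking is kept in 184 of 197 ranked pairs; one reaction energy alone shifts by 0.6 kcal/mol in the median, at least double the 0.2 kcal/mol of a difference; agreement between the two settings is counted; the accuracy of either level is a separate matter. The rule, applied to this pair, misses by 1.0 kcal/mol, outside the 0.7 kcal/mol allowed; the ranking that can be given at M06-2X/def2-TZVP, with the isopropyl member lower, is too close to call at ωB97M-V/def2-TZVP.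

How often such an estimate holds was counted on some computed cases of the class; for further cases it may hold less often.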